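`CS(=O)(=O)[N:2]=[N+:1]=[N-:3].COC[CH:4]=[C:7](C)C`

The ring in which the bonds change has five reacting atoms at the saddle point, N2, N1, N3, C4 and C7, all labelled in the reaction as drawn: `CS(=O)(=O)[N:2]=[N+:1]=[N-:3].COC[CH:4]=[C:7](C)C>>COC[C@@H:4]1[N:3]=[N:1][N:2](S(C)(=O)=O)[C:7]1(C)C`. As drawn, from left to right, this step is a 1,3-dipolar cycloaddition of an azide to an alkene.

The azide partner is methanesulfonyl azide, a chain of three nitrogen atoms attached through N2 to the sulfur of a methanesulfonyl group. That sulfur carries a methyl group and two oxygen atoms, each drawn with a double bond. N1 is the central atom of the chain, bonded to both N2 and N3, and it is drawn with a formal positive charge. N3, the outer atom, bonded to no further atom, is drawn with a formal negative charge. N2-N1 and N1-N3 are both drawn as double bonds.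

The alkene partner is an open-chain methyl ether with one carbon-carbon double bond, C7-C4. C4 carries one hydrogen and a methoxymethyl group. C7 carries two methyl groups and no hydrogen. The alkene bears no formal charge.

N2-C7 forms between the nitrogen bearing the sulfonyl group and the carbon bearing the two methyl groups. N3-C4 forms between the outer nitrogen and the carbon bearing the methoxymethyl group. In the same step, N2-N1 drops to a single bond, and C7-C4 drops to a single bond. N1-N3 is drawn as a double bond on both sides of the arrow. The bonds within the methanesulfonyl group, the methoxymethyl group and the two methyl groups are the same on both sides.

What is new in the product is a ring of C4, N3, N1, N2 and C7, free of formal charges. N2 now bears the sulfonyl group, N1 and C7. C7 now bears its two methyl groups, N2 and C4. C4 now bears its hydrogen, the methoxymethyl group, N3 and C7, and it is drawn with one configuration.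

B3LYP-D3(BJ)/def2-SVP for energies, geometries and harmonic frequencies alike, ideal gases at 298.15 K and 1 atm each; in this class two molecules meet at the saddle point, and barriers count from the separated molecules. A Gibbs free energy of activation adds to the electronic barrier the changes in zero-point energy, thermal enthalpy and, times minus the temperature, entropy. 9.3 kcal/mol in electronic energy, 23.9 kcal/mol in free energy: a correction of +14.6 kcal/mol. The entropy term alone comes to +14.0 kcal/mol: at the saddle point two molecules move as one unit, and free motion has turned into vibration. In the 470 reactions counted for this class the median correction is +13.9 kcal/mol, four in five from +12.9 kcal/mol to +15.1 kcal/mol; here it lies inside that range. A margin of 1.2 kcal/mol around the electronic barrier plus 13.9 kcal/mol took in at least four in five of these reactions: keep it for a further reaction. This reaction's own sum, 23.2 kcal/mol, misses the computed 23.9 kcal/mol by 0.7 kcal/mol: inside the margin. With the geometries unchanged, a better level, ωB97M-V/def2-TZVP, gives this step an electronic barrier of 17.0 kcal/mol.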